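What happens to the atoms of this molecule in this step, and how is its barrier to be read?

Start with the drawing and the groups on its reacting atoms: `[H]/N=[C:7](N)\[C:8](C)=[C:9](\C)[CH:4]=O>>C[C:9]#[C:8]C.[H]/N=[C:7](/N)[CH:4]=O`. The bonds that change in this step: a carbon-carbon bond forms, two carbon-carbon bonds break and a carbon-carbon double bond becomes a triple bond; the members of its class, steps that start from one molecule, drawn from a public data set and recomputed here, share this pattern. Of a structure only the changing bonds, and which of them have an atom in common, decide on membership; 10 non-hydrogen atoms is the largest member's size.

The one reactant is an open chain, and its four reacting carbons run in the order C7, C8, C9, C4. C7 stands at one end of this stretch: it bears an amino group and a double bond to a nitrogen that carries a hydrogen. C8 and C9 each carry a methyl group, and C8-C9 is drawn as a double bond. C4 stands at the other end, on C9: it is an aldehyde carbon, with its hydrogen and its double bond to oxygen. C7 and C4 have no bond between them in the reactant.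

In the step, C7-C4 forms, C7-C8 breaks and C9-C4 breaks. At the saddle point, C4, C7, C8 and C9 form a ring of four atoms. Two molecules come out. In one, C8-C9 is a triple bond, and each of these carbons bears one methyl group beside it. In the other, C7 bears the aldehyde carbon C4 where it bore C8.

B3LYP-D3(BJ)/def2-SVP, gas phase, for energies, geometries and harmonic frequencies alike; in this class one molecule passes through the saddle point, and both barriers count from the minimum at the reactant end of the path. A barrier with zero-point energy is the electronic barrier plus the change in the energy that vibrations retain at absolute zero. -2.8 kcal/mol: that is the correction of this step, whose barrier is 87.6 kcal/mol in electronic energy and 84.8 kcal/mol with zero-point energy. -3.4 kcal/mol is the median correction over 52 of the class's steps, and -3.9 kcal/mol to -2.8 kcal/mol holds four in five of them; the step told here lies at the upper end of that range. For a further step of the class: its electronic barrier less 3.4 kcal/mol, margin 0.6 kcal/mol: enough in at least four of five counted steps. Here: 84.2 kcal/mol with the median correction, 84.8 kcal/mol by the calculation: 0.6 kcal/mol apart, inside the margin.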